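A: What happens to the atoms in this step, and how far does the number computed for it depend on the way it is calculated?

B: Take the step as drawn: `COC(=O)[c:8]1c(=O)o[cH:7][cH:1][cH:3]1.C[C:9](C=O)=[CH2:2]>>COC(=O)[C@:8]12C(=O)O[C@H:7]([CH:1]=[CH:3]1)[CH2:2][C@:9]2(C)C=O`. As drawn, from left to right, this step is a Diels-Alder reaction of a 2-pyrone with an alkene. Begin with the pyrone, a six-membered ring of five carbons and one oxygen. C8 carries the methyl ester group and stands next to the ring carbonyl carbon. C7 carries one hydrogen and is bonded to the ring oxygen. The ring path from C7 to C8 runs through C1 and C3, each with one hydrogen. In the alkene, C9 carries a methyl group and an aldehyde group, and C2 is a methylene end.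

The product side holds one molecule. Two bonds are new on that side: C8-C9 and C7-C2. C8 has four carbon neighbours in the product: the ester carbon, the ring carbonyl carbon, C3 and C9. C9 has four carbon neighbours too: the methyl carbon, the aldehyde carbon, C2 and C8. C7 is bonded to the ring oxygen, C1, C2 and its hydrogen, and C2 is a methylene group between C7 and C9.

No bond between two atoms is gone outright. C8-C3 drops to a single bond, C1-C7 drops to a single bond, and C9-C2 drops to a single bond, while C3-C1 rises to a double bond. C8 and C7 are bridgeheads in the product, linked by three bridges: the carbonyl carbon with the ring oxygen, C3 with C1, and C9 with C2. The drawing fixes a configuration at C8, C7 and C9.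

By reaction energy is meant the difference between the separate, relaxed molecules of the two sides; one set of geometries, optimised at B3LYP-D3(BJ)/def2-SVP, serves both levels; the energies are electronic, in the gas phase. From B3LYP-D3(BJ)/def2-SVP to B3LYP-D3(BJ)/def2-TZVP this step's reaction energy goes from -20.0 kcal/mol to -11.9 kcal/mol, a shift of +8.1 kcal/mol. Among the 317 steps counted for this class, the shift has a median of +7.0 kcal/mol, eight of ten from +6.2 kcal/mol to +8.4 kcal/mol; this step, one of those counted, lies inside that span. As to a further step of the class, its reaction energy at B3LYP-D3(BJ)/def2-SVP plus 7.0 kcal/mol stands for the one at B3LYP-D3(BJ)/def2-TZVP, give or take 1.4 kcal/mol, that span's farthest reach from its median; the margin tells how well the one level can stand in for the other in this class, not how accurate either is. On this step: -20.0 kcal/mol plus 7.0 kcal/mol gives -13.0 kcal/mol; the calculation at B3LYP-D3(BJ)/def2-TZVP has -11.9 kcal/mol; the difference, 1.1 kcal/mol, is inside the margin. This step's reaction energy is better taken from ωB97M-V/def2-TZVP, which on the same geometries gives -26.2 kcal/mol.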